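`CC(C)C[C@@H]1C[C@H:2]2[CH:6]=[N:1][C@:8]1(C)[N:4]=[N:9]2`

Exam question: follow this bicyclic compound along its reaction path and state which bonds change, how high the barrier is and where the transition state lies.

C8 carries a methyl group, and the ring carbon next to it bears the isobutyl group. C2 carries one hydrogen, and next to it stands a ring methylene group, which is joined to that same isobutyl-bearing carbon. C8 and C2 are the two bridgeheads of the bicycle, and three bridges of two atoms each link them: N4 with N9, N1 with C6, and the two carbons just named. C8 is also bonded to N1 and N4, and C2 to C6 and N9. C6 carries one hydrogen and is doubly bonded to N1.

The step as drawn is `CC(C)C[C@@H]1C[C@H:2]2[CH:6]=[N:1][C@:8]1(C)[N:4]=[N:9]2>>CC(C)C[C@@H]1C[CH:2]=[CH:6][N:1]=[C:8]1C.[N:9]#[N:4]`. The step drawn here, read from left to right, is a retro-Diels-Alder loss of dinitrogen from the bicyclic adduct of an azine and an alkene.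

Reading the two sides against each other, two bonds break, C8-N4 and N9-C2, and N4 and N9 leave as dinitrogen. In the drawing, C6-N1 drops to a single bond, while C8-N1 and C2-C6 each rise to a double bond and N4-N9 rises to a triple bond. The methyl group stays on C8, and the isobutyl group stays on its ring carbon. The organic product keeps a six-membered ring.

Two conventions apply to the path. The level is B3LYP-D3(BJ)/def2-SVP in the gas phase and the energies are given in electronic energy, unless something else is named; a barrier is counted from the minimum at the reactant end of the path. The charges are IAO charges and the bond orders are of Wiberg's kind, in the IAO basis.

The bonds to look at are C8-N4 and N9-C2. At 25% of the stretch of the path in which the bonds change the electronic energy at B3LYP-D3(BJ)/def2-SVP in the gas phase is 7.0 kcal/mol above the minimum at the reactant end of the path, with C8-N4 at 1.79 Å (bond order 0.59), N9-C2 at 1.83 Å (0.59).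

Where does the transition state lie? The transition state comes at 27% of the stretch of the path in which the bonds change. The climb comes out as a barrier of 7.1 kcal/mol in electronic energy above the minimum at the reactant end of the path at B3LYP-D3(BJ)/def2-SVP in the gas phase. A second calculation gives a barrier of 10.6 kcal/mol in electronic energy above the minimum at the reactant end of the path at ωB97M-V/def2-TZVP//B3LYP-D3(BJ)/def2-SVP in the gas phase.

How far have the bond changes come at the transition state? Judged by how far the bond changes have come at the transition state, 38% on average (under 40% early, over 60% late), the transition state is early; the per cent of the stretch says where it lies on the way, which is another measure.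

Do C8-N4 and N9-C2 change together or one after the other? Along the path N9-C2 and C8-N4 change together. Along the path the bonds change in one stage.

Then look again at C8-N4 and N9-C2. At 77% of the stretch of the path in which the bonds change the electronic energy at B3LYP-D3(BJ)/def2-SVP in the gas phase is 14.3 kcal/mol below the minimum at the reactant end of the path, with C8-N4 at 2.27 Å (bond order 0.10), N9-C2 at 2.34 Å (0.10). The point at 77% of that stretch is not the path's end: its energy stands 19.4 kcal/mol above the minimum at the product end of the path. The step has a -33.7 kcal/mol reaction energy in electronic energy between the minima at the two ends of the path at B3LYP-D3(BJ)/def2-SVP in the gas phase.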